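How high a barrier does this radical face? Let us put the step on the board: `c1cc(ccc1)-c1c(N(C=O)C[CH:4]=[CH2:6])[c:5]c(C(O)=O)cc1SCc1ccccc1>>c1c(CSc2c(-c3ccccc3)c3N(C=O)C[CH:4][CH2:6][c:5]3c(c2)C(=O)O)cccc1`. On the left we have an aromatic ring with the unpaired electron on C5. One neighbour of C5 carries the carboxylic acid group, and the other carries a nitrogen. That nitrogen bears a formyl group and an allyl group, whose alkene joins C4 to the methylene end, C6. A phenyl group and a benzylthio group sit on the same aromatic ring.

The drawing shows a closure of a six-membered ring by an aryl radical onto an allyl group.

Reading the drawing, we need one new bond, C6-C5, and we see none break. C6-C4 falls to a single bond, and on the right the unpaired electron sits on C4.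

Now two questions for the transition state. How close have C6 and C5 come there, and how much has the alkene bond stretched? The optimised structure has C6-C5 measuring 2.40 Å at the saddle point, beside C6-C4 at 1.34 Å at the saddle. For comparison, the alkene of the reactant has C6-C4 at 1.32 Å at the reactant end of the path. The closed ring has a C6-C5 distance of 1.51 Å at the path's product end, beside a C6-C4 distance of 1.49 Å at the path's end.

We can turn to the energies now. The origin of the energies and structures is the neural network potential OrbMol v2. For our purposes, energies are gas-phase free energy (298 K, 1 atm, low modes treated after Grimme), measured from the starting minimum.

Back to our opening question: closing this ring comes with a barrier of 2.0 kcal/mol. And where does the step finish? The calculation assigns it a reaction energy of -38.4 kcal/mol from one end of the path to the other. One initial conformer stands behind the barrier. The potential was fitted to ωB97M-V/def2-TZVPD.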